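`C1C[N+:7]([O-:6])=[CH:9]C1.C[N:3]=[CH2:8]`

I start with the ring in which the bonds change. Five atoms make it up: C9, N7, O6, C8 and N3. I write the reaction down as drawn: `C1C[N+:7]([O-:6])=[CH:9]C1.C[N:3]=[CH2:8]>>C[N:3]1[C@H:9]2CCC[N:7]2[O:6][CH2:8]1`. As drawn, from left to right, this step is a 1,3-dipolar cycloaddition of a nitrone to an imine.

The nitrone is `C1C[N+:7]([O-:6])=[CH:9]C1`. N7 carries the positive charge and O6 the negative one. N7 and C9 share a double bond, and three methylene groups join those two atoms a second way round. The imine is `C[N:3]=[CH2:8]`. N3 bears the methyl group and shares a double bond with C8, which carries two hydrogens. I pair the ends now. C9 goes to N3. O6 goes to C8. The drawn product is `C[N:3]1[C@H:9]2CCC[N:7]2[O:6][CH2:8]1`. So two bonds must form, C9-N3 and O6-C8. C9-N7 drops to a single bond. N3-C8 drops to a single bond. O6 stays attached to N7 in the drawing, and no atom of the product carries a formal charge. C9 becomes a stereocentre. The methyl group stays on N3. That is my map, and I commit to it. The path I follow is the exo one.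

Now the terms for walking it. Energies are given in electronic energy at B3LYP-D3(BJ)/def2-SVP in the gas phase, unless something else is named, and a barrier is counted from the complex of the two partners. The charges are IAO charges and the bond orders are of Wiberg's kind, in the IAO basis.

I watch C9-N3 and O6-C8, the two bonds that form: at 3% of the stretch of the path in which the bonds change the electronic energy at B3LYP-D3(BJ)/def2-SVP in the gas phase is 5.0 kcal/mol above the complex of the two partners, with C9-N3 at 2.66 Å (bond order 0.04), O6-C8 at 2.52 Å (0.07).

Where does the transition state lie? The transition state lies at 58% of the stretch of the path in which the bonds change.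

How high is the climb at that point? The calculation finds a barrier in electronic energy above the complex of the two partners at B3LYP-D3(BJ)/def2-SVP in the gas phase that comes to 17.1 kcal/mol. Beside it stands a barrier in electronic energy above the complex of the two partners at ωB97M-V/def2-TZVP//B3LYP-D3(BJ)/def2-SVP in the gas phase that comes to 17.3 kcal/mol.

How far have the bond changes come there? Judged by how far the bond changes have come at the transition state, 44% on average (under 40% early, over 60% late), the transition state is central; the per cent of the stretch says where it lies on the way, which is another measure.

Do O6-C8 and C9-N3 change together or one after the other? Along the path O6-C8 and C9-N3 change together. Along the path the bonds change in one stage.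

I look at C9-N3 and O6-C8 once more: at 76% of the stretch of the path in which the bonds change the electronic energy at B3LYP-D3(BJ)/def2-SVP in the gas phase is 10.8 kcal/mol above the complex of the two partners, with C9-N3 at 1.82 Å (bond order 0.69), O6-C8 at 1.75 Å (0.69). At 76% of that stretch the path is not yet at its end: the energy there lies 24.7 kcal/mol above the minimum at the product end of the path. The step comes out with a reaction energy of -13.9 kcal/mol in electronic energy between the minima at the two ends of the path at B3LYP-D3(BJ)/def2-SVP in the gas phase.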